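In `O=[C:7]=[CH:5]Cl.COC(C)=[C:2]=[O:1]>>CO/C(C)=[C:2]1\[C@H:5](Cl)[C:7](=O)[O:1]1` the bonds to be made are C5-C2 and C7-O1, and the bonds that lose order are C5-C7 and C2-O1. The step drawn here, read from left to right, is a [2+2] cycloaddition of two ketenes to a 4-alkylidene beta-lactone (the diketene type). One partner, `O=[C:7]=[CH:5]Cl`, is chloroketene. Its central carbon, C7, carries a doubly bonded oxygen and a double bond to C5, the terminal carbon, which bears one hydrogen and one chlorine. The other partner, `COC(C)=[C:2]=[O:1]`, is also a ketene. Its central carbon, C2, is doubly bonded to O1 and to a terminal carbon that bears a methoxy group and a methyl group. That terminal carbon forms no new bond in the step as drawn. The pairing of atoms is crossed: the terminal carbon of chloroketene, C5, joins the central carbon of the other ketene, C2, while the central carbon of chloroketene, C7, joins the oxygen of the other ketene, O1. C5-C7 drops to a single bond, and C2-O1 drops to a single bond. The product holds a new four-membered ring made of C2, C5, C7 and O1, with O1 as the ring oxygen between C2 and C7. C5 is now a stereocentre, drawn as one configuration, and keeps its hydrogen and chlorine. C7 keeps its oxygen as an exocyclic carbonyl group. C2 keeps its double bond to the carbon with the methoxy and methyl groups, now exocyclic and drawn with one defined geometry. Both barriers are electronic energies in the gas phase, counted from the separated molecules, on geometries from B3LYP-D3(BJ)/def2-SVP. At B3LYP/def2-SVP this step's barrier is 17.2 kcal/mol, at B3LYP-D3(BJ)/def2-SVP 11.1 kcal/mol: a move by -6.1 kcal/mol. Eight of ten of the 266 steps of its class computed alike show a move between -7.6 kcal/mol and -4.8 kcal/mol, with a median of -6.1 kcal/mol: this step lies inside that span. In eight of ten or more of these steps the class's median, added to the barrier at B3LYP/def2-SVP, gave the barrier at B3LYP-D3(BJ)/def2-SVP to within 1.5 kcal/mol: on a next step of the class computed alike allow for that much. For this step too the sum came within the allowance: 11.1 kcal/mol, 0.0 kcal/mol from its barrier at B3LYP-D3(BJ)/def2-SVP.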